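Start with what the drawings show. In the nitrone `C=CC[N+:6](=[CH2:8])[O-:3]`, N6 carries an allyl group and a formal positive charge. N6 is bonded to O3, which carries a formal negative charge, and to the methylene end C8. In the alkene `C/[CH:9]=[CH:2]/[N+](=O)[O-]`, C9 bears a methyl group and C2 bears a nitro group. So the reacting ends of the nitrone have only hydrogens or nothing beyond N6, while each alkene carbon has its own group.

What has to happen can also be read off. C8 and O3 each need a new bond to an alkene carbon, and a ring of five atoms closes through N6. C8-N6 drops to a single bond, and so does the bond between C9 and C2.

Which alkene carbon goes to which end? That is the first fork. On the nitro-bearing carbon at oxygen paths, C8-C9 forms and O3-C2 forms: `C=CC[N+:6](=[CH2:8])[O-:3].C/[CH:9]=[CH:2]/[N+](=O)[O-]>>C=CC[N:6]1[CH2:8][C@H:9](C)[C@@H:2]([N+](=O)[O-])[O:3]1`. On the nitro-bearing carbon at carbon paths, C8-C2 forms and O3-C9 forms: `C=CC[N+:6](=[CH2:8])[O-:3].C/[CH:9]=[CH:2]/[N+](=O)[O-]>>C=CC[N:6]1[CH2:8][C@H:2]([N+](=O)[O-])[C@@H:9](C)[O:3]1`.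

The second fork is one of name: each pairing comes as an endo and an exo path, and in all four transition states the reacting atoms form a ring of five atoms. Both oxygen paths are drawn to `C=CCN1C[C@H](C)[C@@H]([N+](=O)[O-])O1`. The endo nitro-bearing carbon at carbon path is drawn to `C=CCN1C[C@H]([N+](=O)[O-])[C@@H](C)O1`, the exo one to `C=CCN1C[C@@H]([N+](=O)[O-])[C@H](C)O1`. These two are mirror images, and each path gives both enantiomers.

What can be said of these forks from the structures alone? The forecaster reasoned that the nitro group would polarize the alkene and make C9 the electrophilic end. It reasoned that O3 would therefore bond to C9 and C8 to C2. The reversed pairing should fight this polarization and should have the noticeably higher barrier with endo and with exo alike. The forecaster argued that an endo nitro group would bring its oxygens close to the nitrone oxygen and the allyl group, and that this contact would be repulsive. The forecaster expected that exo would have the lower barrier in both pairings, by a margin smaller than the split between the pairings. The forecaster expected that the barriers would rise from exo to endo within the carbon paths and then from exo to endo within the oxygen paths.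

Energies are given in electronic energy at ωB97M-V/def2-TZVP//B3LYP-D3(BJ)/def2-SVP in the gas phase, unless something else is named, and a barrier is counted from the separated molecules. The blind forecast that the barriers would rise in the order the exo nitro-bearing carbon at carbon path, the endo nitro-bearing carbon at carbon path, the exo nitro-bearing carbon at oxygen path and the endo nitro-bearing carbon at oxygen path does not hold: in rising order of the barrier in electronic energy above the separated molecules at ωB97M-V/def2-TZVP//B3LYP-D3(BJ)/def2-SVP in the gas phase: the endo nitro-bearing carbon at carbon path, 2.8 kcal/mol; the exo nitro-bearing carbon at carbon path, 6.4 kcal/mol; the exo nitro-bearing carbon at oxygen path, 9.2 kcal/mol, and the endo nitro-bearing carbon at oxygen path, 9.3 kcal/mol, about the same.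

Does the name endo or exo make a difference within the nitro-bearing carbon at carbon pair? The endo nitro-bearing carbon at carbon path is favoured over the exo nitro-bearing carbon at carbon path, of the paths computed. The barrier in electronic energy above the separated molecules at ωB97M-V/def2-TZVP//B3LYP-D3(BJ)/def2-SVP in the gas phase of the endo nitro-bearing carbon at carbon path lies 3.6 kcal/mol below that of the exo nitro-bearing carbon at carbon path.

And how far from that path do the two oxygen paths stand? The barrier in electronic energy above the separated molecules at ωB97M-V/def2-TZVP//B3LYP-D3(BJ)/def2-SVP in the gas phase of the endo nitro-bearing carbon at carbon path lies 6.4 kcal/mol below that of the exo nitro-bearing carbon at oxygen path. The barrier in electronic energy above the separated molecules at ωB97M-V/def2-TZVP//B3LYP-D3(BJ)/def2-SVP in the gas phase of the endo nitro-bearing carbon at carbon path lies 6.5 kcal/mol below that of the endo nitro-bearing carbon at oxygen path.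

A height alone leaves open what the structures at the top look like, so the next thing to ask is how far the bonds have come. The bond orders are of Wiberg's kind, in the IAO basis and the charges are IAO charges, at B3LYP-D3(BJ)/def2-SVP. The two forming bonds have made 37% of their change in bond order on average at the transition state of the exo nitro-bearing carbon at oxygen path, and the two forming bonds have made 39% of their change in bond order on average at the transition state of the endo nitro-bearing carbon at oxygen path. The two forming bonds have made 40% of their change in bond order on average at the transition state of the exo nitro-bearing carbon at carbon path, and the two forming bonds have made 40% of their change in bond order on average at the transition state of the endo nitro-bearing carbon at carbon path.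

Where does that place each saddle point on its path? The transition state of the exo nitro-bearing carbon at oxygen path is early, and the transition state of the endo nitro-bearing carbon at oxygen path is early. The transition state of the exo nitro-bearing carbon at carbon path is central, and the transition state of the endo nitro-bearing carbon at carbon path is central.

An average can hide two bonds that differ, so do the two forming bonds keep pace? In rising order of the synchronicity at the transition state: the exo nitro-bearing carbon at oxygen path, 0.69, and the endo nitro-bearing carbon at oxygen path, 0.73, about the same; the exo nitro-bearing carbon at carbon path, 0.84, and the endo nitro-bearing carbon at carbon path, 0.85, about the same. For the two oxygen paths, the calculation also names the bond in front: at the transition state of the exo nitro-bearing carbon at oxygen path, C8-C9 is further along than O3-C2, and at the transition state of the endo nitro-bearing carbon at oxygen path, C8-C9 is further along than O3-C2.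

What do the two alkene carbons carry at these saddle points? The optimised structures have a charge of -0.13 e on C9 at the transition state of the exo nitro-bearing carbon at oxygen path beside a charge of -0.08 e on C2. Next stands a charge of -0.13 e on C9 at the transition state of the endo nitro-bearing carbon at oxygen path with a charge of -0.07 e on C2. The carbon pairing brings a charge of -0.18 e on C2 at the transition state of the exo nitro-bearing carbon at carbon path with a charge of -0.01 e on C9. Its endo partner shows a charge of -0.18 e on C2 at the transition state of the endo nitro-bearing carbon at carbon path with a charge of -0.01 e on C9.

And the products, how far do they lie from the starting molecules? In rising order of the reaction energy in electronic energy between the separate, relaxed molecules of the two sides at ωB97M-V/def2-TZVP//B3LYP-D3(BJ)/def2-SVP in the gas phase: the endo nitro-bearing carbon at carbon path, -37.6 kcal/mol, and the endo nitro-bearing carbon at oxygen path, -37.5 kcal/mol, and the exo nitro-bearing carbon at oxygen path, -36.7 kcal/mol, about the same; the exo nitro-bearing carbon at carbon path, -34.7 kcal/mol. The gap between the mirror-image products of the two carbon paths can only come from the conformers computed.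

One check remains: how much hangs on the method? The geometry calculation itself comes to a barrier of 2.3 kcal/mol in electronic energy above the separated molecules at B3LYP-D3(BJ)/def2-SVP in the gas phase on the endo nitro-bearing carbon at oxygen path. Beside it stands a barrier of -3.0 kcal/mol in electronic energy above the separated molecules at B3LYP-D3(BJ)/def2-SVP in the gas phase on the endo nitro-bearing carbon at carbon path. Then comes a barrier of 2.8 kcal/mol in electronic energy above the separated molecules at B3LYP-D3(BJ)/def2-SVP in the gas phase on the exo nitro-bearing carbon at oxygen path. The fourth figure is a barrier of 1.5 kcal/mol in electronic energy above the separated molecules at B3LYP-D3(BJ)/def2-SVP in the gas phase on the exo nitro-bearing carbon at carbon path.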